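`O[CH:6]=[O:1].[H]/N=[C:5](/C)[OH:9]`

At the saddle point the reacting atoms form a ring of four atoms: C5, O9, C6 and O1. The drawings show what has to happen in that ring. In `[H]/N=[C:5](/C)[OH:9]`, C5 carries a methyl group, a double bond to nitrogen and the hydroxyl oxygen O9. In `[O:1]=[CH:6]O`, C6 carries a hydrogen, a hydroxyl group and the double-bonded oxygen O1. The product `[H]/N=[C:5](/C)[O:1][CH:6](O)[OH:9]` has the partners swapped: O1 now links C5 to C6, and O9 has moved across to C6, which ends up with three oxygens and a hydrogen. Two bonds form, O9-C6 and C5-O1. C5-O9 breaks, and C6-O1 drops to a single bond. The methyl group and the nitrogen stay on C5 throughout.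

The saddle point and the minima on both sides were optimised at B3LYP-D3(BJ)/def2-SVP. The other two levels, B3LYP/def2-SVP and ωB97M-V/def2-TZVP, are single points on those same geometries. For a chemist quoting a barrier for this step, the level is part of the figure. How high does the saddle point stand above the two separated molecules? What does leaving the geometry's own level do to that figure, in which direction and by how much?

As the convention for what comes next, energies are given in electronic energy at B3LYP-D3(BJ)/def2-SVP in the gas phase, unless something else is named, and a barrier is counted from the separated molecules. Take the level with the same basis set first: in electronic energy in the gas phase, the change from B3LYP-D3(BJ)/def2-SVP to B3LYP/def2-SVP//B3LYP-D3(BJ)/def2-SVP raises the barrier, counted from the separated molecules, by 4.2 kcal/mol. Next comes the level with another functional and another basis set: in electronic energy in the gas phase, the change from B3LYP-D3(BJ)/def2-SVP to ωB97M-V/def2-TZVP//B3LYP-D3(BJ)/def2-SVP raises the barrier, counted from the separated molecules, by 2.3 kcal/mol. The barriers themselves come in the same order of levels: on the geometries optimised at B3LYP-D3(BJ)/def2-SVP, the saddle point's and those of the minima on both sides, the barrier in electronic energy above the separated molecules in the gas phase comes to 55.4 kcal/mol at B3LYP-D3(BJ)/def2-SVP, 59.6 kcal/mol at B3LYP/def2-SVP and 57.7 kcal/mol at ωB97M-V/def2-TZVP.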